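What could the forecaster see before any calculation, and what stayed hidden from it? It had the structures and the bonds that change, and it had no number of any kind. The step runs `F/[CH:5]=[CH:6]/[CH:8]=[CH2:4].Fc1ccc(C[CH:9]=[O:2])cc1>>Fc1ccc(C[C@H:9]2[CH2:4][CH:8]=[CH:6][C@@H:5](F)[O:2]2)cc1`. The step drawn here, read from left to right, is a hetero-Diels-Alder reaction of a diene with a heterodienophile. Partner A is `[CH2:4]=[CH:8]/[CH:6]=[CH:5]/F`, which bears C4, C5, C6 and C8, and partner B is `[O:2]=[CH:9]Cc1ccc(F)cc1`, which bears O2 and C9.

Reading the drawing takes no computer. C5 carries the fluorine, C4 is the bare methylene end of the chain, and C9 is joined to the methylene that leads to the fluorophenyl ring. C4-C9 forms and C5-O2 forms, so a ring of six atoms closes: O2, C5, C6, C8, C4 and C9. C9-O2 drops to a single bond. C4-C8 and C6-C5 each drop to a single bond, and C8-C6 rises to a double bond. The product carries its fluorine on the ring carbon next to the ring oxygen.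

What has to be known beyond the drawing? How long the forming bonds are at the saddle point, where that point stands on the path, and how high the climb is.

The forecaster reasoned that an aldehyde with no acid to activate it should be a weak reaction partner. It thought the carbonyl would give up much of a strong double bond and the diene would lose conjugation. It expected a further cost in free energy from two molecules giving up their separate motion. The forecaster concluded that these costs should all show in the barrier, and it guessed a figure for them. The forecaster reasoned that the polar carbonyl should make the two new bonds unequal. The unsubstituted end C4 should reach toward the electrophilic carbon C9 and stand close to it at the saddle point. The forecaster argued that the pull of the fluorine should deactivate C5, and it expected C5-O2 to stay considerably longer than C4-C9. The forecaster judged that the overall bond formation should place the transition state in a central position on the path.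

Now the calculation. Its path is the endo one, with six reacting atoms in a ring at the transition state. Is the structure it locates a saddle point at all? It carries a single imaginary frequency of 527i cm-1. What moves in that mode? Of the stretching of the two forming bonds in the imaginary mode, C4-C9 makes up 73%, and of the stretching of the two forming bonds in the imaginary mode, C5-O2 makes up 27%.

How long is the carbon-carbon bond there? The optimised structure has C4-C9 at 2.02 Å at the transition state. The forecast of 2.05 Å for C4-C9 is 0.03 Å longer than the calculated value and counts as a hit. For the carbon-oxygen bond the same structure has C5-O2 at 2.07 Å. The forecast of 2.45 Å for C5-O2 is 0.38 Å longer than the calculated value. What should these lengths be measured against? The finished ring has C4-C9 at 1.53 Å at the product end of the path and C5-O2 at 1.37 Å.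

Lengths alone leave open how much bonding exists at the saddle point. The bond orders are of Wiberg's kind, in the IAO basis, at B3LYP-D3(BJ)/def2-SVP. The two new contacts show a C4-C9 bond order of 0.49 at the transition state and a C5-O2 bond order of 0.30. Along the carbon chain the structure has a C8-C6 bond order of 1.42, a C4-C8 bond order of 1.40 and a C6-C5 bond order of 1.43. The carbonyl bond stands at a C9-O2 bond order of 1.43. C4-C9 has covered 49% of the way to its product bond order, and C5-O2 has covered 28% of the way to its product bond order. At the transition state, C5-O2 is less advanced than C4-C9. The structure has a synchronicity of 0.73 at the transition state. On average the two forming bonds stand at 38% of their change in bond order at the transition state. Where on the path does that put the saddle point? The blind forecast that the transition state would be central does not hold: the saddle point is early. Along the path the bonds change in one stage.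

Now to the energies. What follows is free energy (low modes after Grimme, 1 M) at ωB97M-V/def2-TZVP on geometries from B3LYP-D3(BJ)/def2-SVP in the gas phase, with each barrier counted from the separated molecules, wherever nothing else is named. What does the whole step yield? Between its two ends the calculation places a reaction energy that comes to -16.4 kcal/mol between the separate, relaxed molecules of the two sides, in free energy (low modes after Grimme, 1 M) at ωB97M-V/def2-TZVP//B3LYP-D3(BJ)/def2-SVP in the gas phase. Which pairing of frontier orbitals is the closer one? The gap from the HOMO of partner A to the LUMO of partner B at B3LYP-D3(BJ)/def2-SVP, 5.6 eV, and the gap from the HOMO of partner B to the LUMO of partner A at B3LYP-D3(BJ)/def2-SVP, 5.8 eV, are about the same. Which partner pays the dearer price for reaching the shape of the saddle point? The electronic distortion energy of partner B at B3LYP-D3(BJ)/def2-SVP in the gas phase, 15.1 kcal/mol, is smaller than that of partner A, 25.4 kcal/mol. Next comes the interaction between the partners. The 25.4 kcal/mol of electronic energy to distort partner A, the 15.1 kcal/mol of electronic energy to distort partner B and the electronic interaction energy of -26.6 kcal/mol between them add up to the barrier of 13.9 kcal/mol in electronic energy above the separated molecules at B3LYP-D3(BJ)/def2-SVP in the gas phase.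

One question remains open, the climb in free energy. The calculation arrives at a 35.5 kcal/mol barrier above the separated molecules, in free energy (low modes after Grimme, 1 M) at ωB97M-V/def2-TZVP//B3LYP-D3(BJ)/def2-SVP in the gas phase. The blind forecast of 34.0 kcal/mol for the barrier in free energy (low modes after Grimme, 1 M) above the separated molecules at ωB97M-V/def2-TZVP//B3LYP-D3(BJ)/def2-SVP in the gas phase lies 1.5 kcal/mol under the calculated value and counts as a hit.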